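The bonds to be made and broken are all read from one drawn reaction, `C[C:1]1=[C:7](C(F)(F)F)[C:9](=[O:8])[C:10](=[O:3])[O:5]1>>C[C:1]([C:7](C(F)(F)F)=[C:9]=[O:8])=[O:5].[C-:10]#[O+:3]`. Two bonds break, O5-C10 and C10-C9. No bond forms between atoms that were apart: every other change is a change of order along a bond already present.

The reactant `C[C:1]1=[C:7](C(F)(F)F)[C:9](=[O:8])[C:10](=[O:3])[O:5]1` is a five-membered ring of C1, C7, C9, C10 and O5. C1 carries the methyl group, C7 carries the trifluoromethyl group, and these two carbons share the double bond of the ring. C9 and C10 are neighbouring carbonyl carbons, with O8 on C9 and O3 on C10, and O5 links C10 back to C1. C10 is thus bonded to O3, O5 and C9 alone.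

Cutting O5-C10 and C10-C9 takes C10 out of the ring with its oxygen O3, and one molecule becomes two. The one-carbon fragment is carbon monoxide, `[C-:10]#[O+:3]`, in which C10-O3 rises to a triple bond. Formal charges appear only in this drawing, on C10 and O3.

The other fragment, `C[C:1](=[O:5])[C:7](=[C:9]=[O:8])C(F)(F)F`, is an open chain, and each of its atoms can be followed across the arrow. O5 is left with C1 as its one neighbour, and O5-C1 rises to a double bond. C7-C1 drops to a single bond, and C1, bearing the methyl group, O5 and C7, ends as the carbon of a ketone carbonyl. C9 is left with C7 and O8 as its neighbours, and C9-C7 rises to a double bond. C7, C9 and O8 now make up a ketene unit, whose two double bonds meet at C9.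

How high is the saddle point between the reactant and the two fragments?

No structure was relaxed in a solvent: each number there rests on single points at the gas-phase geometries and is set against the gas phase; energies are electronic, at B3LYP-D3(BJ)/def2-SVP, the barrier counted from the minimum at the reactant end of the path; 0.5 kcal/mol or less counts as about the same.

For this loss of C10 and O3 from the ring the calculation finds a barrier of 28.2 kcal/mol in the gas phase.

For acetonitrile, the conductor-like model raises the barrier by 4.1 kcal/mol; SMD raises it by 5.5 kcal/mol.

For toluene, the conductor-like model raises the barrier by 2.2 kcal/mol; SMD raises it by 3.2 kcal/mol.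

Acetonitrile leaves the barrier 1.9 kcal/mol above where toluene leaves it, both in the conductor-like model.

The charges are IAO charges.

The labelled atoms are, as drawn, the carbons C1, C7, C9 and C10 and the oxygens O3, O5 and O8; at them O5-C10 and C10-C9 break, and O5-C1, C10-O3, C9-C7 and C7-C1 change in bond order, while C9-O8, drawn double on both sides, changes only in its computed order.

The labelled atoms bear about as much charge, whatever its sign, at the transition state as at the reactant end of the path.

In every 100 steps computed alike whose labelled atoms bear about as much charge, signs aside, at the transition state, acetonitrile in the conductor-like model lowers the barrier in 48, raises it in 17 and leaves it about the same in 35: this step belongs to the 17 with the higher barrier; in SMD acetonitrile raises this step's barrier.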